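Look at this reaction with me: `c1ccccc1[C@H](NC(c1c(=O)[nH]c2cc(cnc2[c:2]1[O-:9])Cc1ccccc1)=O)C.c1cc(ccc1[CH2:1][Br:5])F>>N(C(=O)c1c(=O)[nH]c2cc(cnc2[c:2]1[O:9][CH2:1]c1ccc(cc1)F)Cc1ccccc1)[C@@H](c1ccccc1)C.[Br-:5]`. What would you think of on seeing these structures? The forecaster pictured O9 attacking C1 opposite Br5 in one step. The step is a displacement of halide from an alkyl halide by an aryloxide.

Now read the drawing for yourself. The substrate is an anion: O9 carries the formal negative charge and is bonded to C2 of the ring. In the fluorobenzyl bromide, C1 is a methylene carbon bonded to Br5 and to its ring. Two bonds change as drawn: the O9-C1 bond forms and C1-Br5 breaks. On the right you see the neutral product beside the bromide ion.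

How good a nucleophile is this oxygen? The forecaster reasoned that the charge on O9 was spread through the pyridone ring and into the neighbouring carbonyl groups. The oxygen would have to give up part of that stabilisation to reach C1. The forecaster concluded that the barrier would exceed that of a simple phenoxide. The forecaster judged that the benzylic carbon and the good leaving group would help.

And the geometry? The forecaster expected a fairly central and somewhat loose transition state. It reasoned that C1-Br5 would be stretched beyond its length in the reactant and that O9-C1 would be typical of benzylic transition states with delocalised oxygen anions. The forecaster guessed a figure for the barrier and for each of these two lengths.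

Now turn to the calculation. For everything below, energies are gas-phase electronic energy, measured from the two partners' complex, save where noted. The neural network potential OrbMol v2 produced geometries and energies.

How high does the barrier lie, then? The computation returns a barrier that comes to 21.7 kcal/mol. The blind forecast of 14.0 kcal/mol for the barrier lies 7.7 kcal/mol under the calculated value. A single initial conformer lies behind the barrier.

Charges and bonds come next, and GFN2-xTB supplied both the charges and the Wiberg bond orders. Where does the charge go? The substrate has given up charge at the transition state, and the fluorobenzyl bromide has taken up charge at the transition state.

How far have the bonds come at the saddle point? The computed structure shows an O9-C1 bond order of 0.39 in the transition structure and a C1-Br5 bond order of 0.36. The bond from the oxygen to its ring carbon shows a C2-O9 bond order of 1.31.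

Take the bond to bromine. You begin with C1-Br5 of length 1.98 Å at the path's reactant end, and against that stands C1-Br5 measuring 2.66 Å at the saddle. The forecast of 2.39 Å for C1-Br5 is 0.27 Å shorter than the calculated value.

Take the bond to oxygen. Here you have O9-C1 measuring 1.43 Å at the product end, and beside it stands O9-C1 measuring 1.94 Å at the saddle. The guess of 2.04 Å for O9-C1 is 0.10 Å longer than the calculated value. The potential was trained to match ωB97M-V/def2-TZVPD.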